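Start with the drawing: `Clc1ccc([N:3]=[N+:6]=[N-:7])cc1.COC[C:1]#[CH:8]>>COC[c:1]1[n:3](-c2ccc(Cl)cc2)[n:6][n:7][cH:8]1`. N3 of the azide carries a para-chlorophenyl ring directly, and N7 is the open end of the azide chain, with no group on it. On the alkyne, C1 bears a methoxymethyl group and C8 carries a hydrogen. The step drawn here, read from left to right, is a 1,3-dipolar cycloaddition of an azide to an alkyne. Two bonds form, N3-C1 and N7-C8. The product is a five-membered ring with the chlorophenyl group on N3 and the methoxymethyl group on the neighbouring carbon, C1.

Anyone planning to make this triazole has two plain questions. How high is the barrier for this step? And how much does that number differ from one level of theory to another? The saddle point and the minima on both sides were optimised at B3LYP-D3(BJ)/def2-SVP, and each further level is a single point on those geometries. Unless the sentence names something else, read every energy as electronic energy at B3LYP-D3(BJ)/def2-SVP in the gas phase and every barrier as measured from the separated molecules.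

For the geometry's own level, the calculation finds a barrier that comes to 10.0 kcal/mol above the separated molecules, in electronic energy at B3LYP-D3(BJ)/def2-SVP in the gas phase. The overall step comes with a reaction energy of -74.4 kcal/mol between the separate, relaxed molecules of the two sides, in electronic energy at B3LYP-D3(BJ)/def2-SVP in the gas phase.

Now the other levels, one name at a time, beginning with PBE0-D3(BJ)/def2-SVP. This single point gives a barrier that comes to 10.0 kcal/mol above the separated molecules, in electronic energy at PBE0-D3(BJ)/def2-SVP//B3LYP-D3(BJ)/def2-SVP in the gas phase. For the two ends of the step it has a reaction energy of -83.3 kcal/mol between the separate, relaxed molecules of the two sides, in electronic energy at PBE0-D3(BJ)/def2-SVP//B3LYP-D3(BJ)/def2-SVP in the gas phase. Set against B3LYP-D3(BJ)/def2-SVP, PBE0-D3(BJ)/def2-SVP//B3LYP-D3(BJ)/def2-SVP moves the barrier, counted from the separated molecules, by 0.0 kcal/mol: the two values count as about the same; both barriers are in electronic energy in the gas phase.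

Next come two levels that share the name M06-2X and differ in basis set, starting with M06-2X/6-31G(d). Here the saddle point stands at a barrier that comes to 14.5 kcal/mol above the separated molecules, in electronic energy at M06-2X/6-31G(d)//B3LYP-D3(BJ)/def2-SVP in the gas phase. The two ends are separated by a reaction energy of -79.3 kcal/mol between the separate, relaxed molecules of the two sides, in electronic energy at M06-2X/6-31G(d)//B3LYP-D3(BJ)/def2-SVP in the gas phase. Set against B3LYP-D3(BJ)/def2-SVP, M06-2X/6-31G(d)//B3LYP-D3(BJ)/def2-SVP raises the barrier, counted from the separated molecules, by 4.5 kcal/mol; both barriers are in electronic energy in the gas phase.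

What about the second basis set, at M06-2X/6-311+G(d,p)? The calculation now arrives at a barrier that comes to 17.2 kcal/mol above the separated molecules, in electronic energy at M06-2X/6-311+G(d,p)//B3LYP-D3(BJ)/def2-SVP in the gas phase. Its figure for the whole step is a reaction energy of -73.1 kcal/mol between the separate, relaxed molecules of the two sides, in electronic energy at M06-2X/6-311+G(d,p)//B3LYP-D3(BJ)/def2-SVP in the gas phase. Set against B3LYP-D3(BJ)/def2-SVP, M06-2X/6-311+G(d,p)//B3LYP-D3(BJ)/def2-SVP raises the barrier, counted from the separated molecules, by 7.2 kcal/mol; both barriers are in electronic energy in the gas phase.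

That leaves ωB97M-V/def2-TZVP. On these geometries it yields a barrier that comes to 17.4 kcal/mol above the separated molecules, in electronic energy at ωB97M-V/def2-TZVP//B3LYP-D3(BJ)/def2-SVP in the gas phase. The step as a whole carries a reaction energy of -73.7 kcal/mol between the separate, relaxed molecules of the two sides, in electronic energy at ωB97M-V/def2-TZVP//B3LYP-D3(BJ)/def2-SVP in the gas phase. Set against B3LYP-D3(BJ)/def2-SVP, ωB97M-V/def2-TZVP//B3LYP-D3(BJ)/def2-SVP raises the barrier, counted from the separated molecules, by 7.4 kcal/mol; both barriers are in electronic energy in the gas phase.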